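`C/[N:2]=[CH:9]/[NH:6][CH2:1][CH2:7]O`

C7-N2 forms and C7-C1 breaks: these are the bonds that have to be made and broken in `C/[N:2]=[CH:9]/[NH:6][CH2:1][CH2:7]O>>C[N:2](/[CH:9]=[NH+:6]\[CH2-:1])[CH2:7]O`. In the reactant `C/[N:2]=[CH:9]/[NH:6][CH2:1][CH2:7]O`, C7 is the methylene carbon that bears the hydroxyl group, and it is joined to C1, which hangs on N6. N2 is the imine nitrogen with its methyl group, and C9 stands between N2 and N6.

What does the product look like once C7 has changed its partner? In `[CH2-:1]/[NH+:6]=[CH:9]\[N:2](C)[CH2:7]O` the hydroxymethyl group stands on N2, beside the methyl group. C1 is left as a terminal methylene end on N6 and is drawn with a negative formal charge, while N6 is drawn with a positive one. The drawn double bond now lies between C9 and N6, and C9-N2 drops to a single bond.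

Where were the structures found, and how are the energies counted? For everything below, the level is B3LYP-D3(BJ)/def2-SVP in the gas phase and the energies are given in electronic energy, unless something else is named; a barrier is counted from the minimum at the reactant end of the path. The saddle point and the minima on both sides were optimised there, and every other level is a single point on those geometries.

How high is the barrier for moving C7 across, and how much does the answer depend on the level that is asked? The shifts come before the barriers themselves.

What does the dispersion term do to the climb? According to the calculation, at B3LYP-D3(BJ)/def2-SVP, in electronic energy, the D3(BJ) dispersion term lowers the barrier, counted from the minimum at the reactant end of the path, by 2.0 kcal/mol.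

What does going to the other level of the set do? Here, set against B3LYP-D3(BJ)/def2-SVP, M06-2X/def2-TZVP//B3LYP-D3(BJ)/def2-SVP raises the barrier, counted from the minimum at the reactant end of the path, by 6.6 kcal/mol, both in electronic energy in the gas phase.

Which barriers stand behind these two shifts? For this one saddle point, on the geometries optimised at B3LYP-D3(BJ)/def2-SVP, the saddle point's and those of the minima on both sides, the barrier in electronic energy above the minimum at the reactant end of the path in the gas phase comes to 79.3 kcal/mol at B3LYP-D3(BJ)/def2-SVP, 81.3 kcal/mol at B3LYP/def2-SVP and 85.9 kcal/mol at M06-2X/def2-TZVP.

And the energy of the step from end to end, which is a separate question? The geometry's own level yields a reaction energy of 40.9 kcal/mol in electronic energy between the minima at the two ends of the path at B3LYP-D3(BJ)/def2-SVP in the gas phase. With the dispersion term left out, the computed value is a reaction energy of 42.1 kcal/mol in electronic energy between the minima at the two ends of the path at B3LYP/def2-SVP//B3LYP-D3(BJ)/def2-SVP in the gas phase. The remaining single points give a reaction energy of 43.8 kcal/mol in electronic energy between the minima at the two ends of the path at M06-2X/def2-TZVP//B3LYP-D3(BJ)/def2-SVP in the gas phase.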